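Which bonds change between the labelled atoms of this step, how high is its barrier, and what is to be allowed for on a next step of its class? In the reactant of `C/[N:6]=[C:5](\c1cccc(C#N)c1)[O:1][C:9](C)=O>>C[N:6]([C:5](c1cccc(C#N)c1)=[O:1])[C:9](C)=O`, N6 bears a methyl group, C5 bears a benzene ring with a cyano group in the meta position, and O1 bears the acetyl carbon C9. As drawn, from left to right, this step is a Mumm rearrangement.

The reacting atoms form one chain in the reactant, in the order N6, C5, O1, C9. N6 is doubly bonded to C5, C5 is singly bonded to O1, and O1 is singly bonded to C9. Along this chain, C5 and O1 stand between N6 and C9, and the reactant has no bond between these two end atoms. C9 carries a methyl group and a carbonyl oxygen, and that oxygen has no label because it keeps its double bond to C9 on both sides of the drawing. The benzene ring and its cyano group stand outside the chain, and their bonds are drawn alike on both sides.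

One bond forms and one breaks. N6-C9 forms and O1-C9 breaks, so the acetyl group passes from O1 to N6. C5-O1 rises to a double bond. C5-N6 drops to a single bond. The product is an imide: N6 now bears three carbon groups, namely its methyl group, C5 and the acetyl carbon C9, and C5 is a carbonyl carbon with O1 as its oxygen.

Barriers from the reactant at its lowest located minimum, in electronic energy, in the gas phase, on geometries optimised at B3LYP-D3(BJ)/def2-SVP. The barrier of this step: 17.3 kcal/mol at B3LYP/def2-SVP; 17.6 kcal/mol at B3LYP-D3(BJ)/def2-SVP; the move, +0.3 kcal/mol. That move has a median of -1.0 kcal/mol in its class (110 steps computed alike) and runs from -2.0 kcal/mol to +0.3 kcal/mol in eight of ten: this step lies at the upper edge of that span. The barrier at B3LYP/def2-SVP with the class's median added came within 1.3 kcal/mol of the barrier at B3LYP-D3(BJ)/def2-SVP in eight of ten or more of these steps: allow for as much on a next step of the class. For this step too the sum came within the allowance: 16.3 kcal/mol, 1.3 kcal/mol from its barrier at B3LYP-D3(BJ)/def2-SVP; with nothing added the two barriers lie 0.3 kcal/mol apart; this step is one of the 110 steps counted.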